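Student: What happens when this nitrile sulfide meets this methylcyclopropene, and how high is the barrier?

Tutor: Start with the groups on the reacting atoms, which you can read straight off `COc1ccc([C:8]#[N+:7][S-:5])cc1.C[C:6]1=[CH:4]C1>>COc1ccc([C:8]2=[N:7][S:5][C@@:6]3(C)C[C@@H:4]23)cc1`. As drawn, from left to right, this step is a 1,3-dipolar cycloaddition of a nitrile sulfide to an alkene. Take the nitrile sulfide `COc1ccc([C:8]#[N+:7][S-:5])cc1` now. Its reacting atoms form the chain C8, N7, S5. C8 carries a benzene ring, and that ring has a methoxy group at the position opposite its link to C8. C8 is triple-bonded to N7, N7 carries the formal positive charge, and S5, at the end of the chain, carries the formal negative charge.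

The partner, `C[C:6]1=[CH:4]C1`, is a three-membered carbon ring with a double bond between C6 and C4. C6 carries a methyl group, and C4 carries one hydrogen. The third ring atom is a methylene carbon bonded to both of them, and none of its bonds is among those that change.

Now follow the bonds. Two bonds form in this step: C8-C4 forms, joining the aryl-bearing carbon to the hydrogen-bearing carbon, and S5-C6 forms, joining the sulfur to the methyl-bearing carbon. In the same step, C8-N7 drops to a double bond and C4-C6 drops to a single bond.

The product, `COc1ccc([C:8]2=[N:7][S:5][C@@:6]3(C)C[C@@H:4]23)cc1`, has a new five-membered ring of C8, N7, S5, C6 and C4, which shares C4-C6 with the three-membered ring. The formal charges are gone. C8 now bears the aryl ring, S5 links N7 to C6, C6 keeps its methyl group, and C4 keeps its hydrogen.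

On geometries from B3LYP-D3(BJ)/def2-SVP throughout: electronic energies in the gas phase, with barriers from the separated molecules. The barrier of this step: 2.0 kcal/mol at B3LYP-D3(BJ)/def2-SVP; 4.5 kcal/mol at B3LYP-D3(BJ)/def2-TZVP; the move, +2.5 kcal/mol. In its class, 462 steps computed alike, the same change comes to +3.0 kcal/mol in the median and to between +2.2 kcal/mol and +4.2 kcal/mol in eight of ten: this step lies inside that span. The barrier at B3LYP-D3(BJ)/def2-SVP with the class's median added came within 1.2 kcal/mol of the barrier at B3LYP-D3(BJ)/def2-TZVP in eight of ten or more of these steps: allow for as much on a next step of the class. This step's own sum, 5.0 kcal/mol, misses its barrier at B3LYP-D3(BJ)/def2-TZVP by 0.5 kcal/mol: within the allowance; without the median added the miss is 2.5 kcal/mol; this step is one of the 462 steps counted.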